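Student: How high is the barrier for turning `C=C(N)O/C(N)=C/C` into `C=C1O[C@]1(N)[C@@H](C)N`, and what does the transition state look like?

Tutor: Let us begin with somebody who saw only the two drawings. The forecaster thought at once of one rearrangement in which all the changing bonds move in a single event. Before we go through that reasoning, read the structures yourself. In the labelled reactant `C=[C:7](O/[C:3](N)=[CH:8]/C)[NH2:6]` the amino nitrogen N6 sits on C7, and C7 is joined through the oxygen to C3. C3 carries its own amino group and a double bond to C8, which bears the methyl group. In the product `C=[C:7]1O[C@:3]1(N)[C@@H:8](C)[NH2:6]` the nitrogen N6 has moved. The bond C7-N6 breaks, the bond N6-C8 forms, and the bond C3-C7 forms. C3, C7 and the oxygen are then joined in a ring of three atoms as drawn, with the methylene group still double-bonded to C7. C3-C8 drops to a single bond.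

Now the forecast. The forecaster reasoned that both amino groups and the oxygen are conjugated with the double bonds in the reactant, and, mistakenly, that all of this conjugation would be destroyed; in fact the oxygen stays conjugated with the double bond at C7, though the rest is lost. It reasoned that the small ring with its exocyclic double bond should make the product costly on top of that. The forecaster argued that the carbon-nitrogen bond at C7 is strong and that the nitrogen would depart with no help as a leaving group. The forecaster pictured an awkward cyclic array, and it expected a barrier above that of ordinary sigmatropic shifts. The forecaster judged the product to be strongly uphill, so it expected a late transition state. The two forming bonds should then already be fairly short at that point.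

So much for what the drawings suggest; next comes the geometry of the saddle point. The reacting atoms C3, C7, N6 and C8 form a ring of four atoms there. For the new carbon-carbon bond, the optimised structure has C3-C7 measuring 1.67 Å at the transition state, set against C3-C7 measuring 1.44 Å at the product end of the path. The blind forecast of 1.95 Å for C3-C7 at the transition state was 0.28 Å too long. The migrating nitrogen is the next thing to look at. The calculation finds N6-C8 measuring 1.79 Å, and N6-C8 measuring 1.45 Å at the product end of the path. On this second distance, the blind forecast of 2.02 Å for N6-C8 at the transition state was 0.23 Å too long. The bond that the nitrogen gives up shows C7-N6 measuring 1.38 Å at the reactant end of the path and C7-N6 measuring 1.52 Å at the transition state.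

Lengths alone do not tell how much bonding has changed. A convention is needed for that: by bond order is meant the Wiberg bond order in the IAO basis, by charge the IAO charge, at B3LYP-D3(BJ)/def2-SVP. On this scale C3-C7 has covered 55% of the way to its product bond order at the transition state, and N6-C8 has covered 61% of the way to its product bond order. For the departing bond, C7-N6 has covered 26% of the way to its product bond order. Over all of them, the three forming and breaking bonds have made 47% of their change in bond order on average. As to where the saddle point stands between the two ends, the blind forecast that the transition state would be late does not hold: this is a central transition state. About the course of events, the path has a single stage, and along the path C7-N6 lags behind N6-C8.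

What remains is your question about the height. One more convention: energies are given in electronic energy at ωB97M-V/def2-TZVP//B3LYP-D3(BJ)/def2-SVP in the gas phase, unless something else is named, and a barrier is counted from the minimum at the reactant end of the path. Between the two ends lies a 14.5 kcal/mol reaction energy in electronic energy between the minima at the two ends of the path at ωB97M-V/def2-TZVP//B3LYP-D3(BJ)/def2-SVP in the gas phase. The climb to the four-atom ring comes out as an 81.2 kcal/mol barrier in electronic energy above the minimum at the reactant end of the path at ωB97M-V/def2-TZVP//B3LYP-D3(BJ)/def2-SVP in the gas phase. The blind forecast of 55.0 kcal/mol for the barrier in electronic energy above the minimum at the reactant end of the path at ωB97M-V/def2-TZVP//B3LYP-D3(BJ)/def2-SVP in the gas phase was 26.2 kcal/mol too low.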